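What can be trusted before any calculation? Only the drawings, so begin there. In `CC[C:8](C)=[N+:9]=[N-:6]` the carbon C8 carries an ethyl group and a methyl group, and it is bound to N9, which in turn is bound to the terminal N6. N9 bears the formal positive charge and N6 the formal negative one. In `[CH:1]#[C:5]C(F)(F)F` the carbon C5 carries the trifluoromethyl group, and its triple-bond partner C1 carries a hydrogen and nothing else.

What must happen is also plain: C8 and N6 each need a new bond to one alkyne carbon. Which carbon goes to which end is the open question, and there are two answers. On the path named substituted carbon at nitrogen, C8-C1 and N6-C5 form, as in `CC[C:8](C)=[N+:9]=[N-:6].FC(F)(F)[C:5]#[CH:1]>>CC[C@:8]1(C)[N:9]=[N:6][C:5](C(F)(F)F)=[CH:1]1`. On the path named substituted carbon at carbon, C8-C5 and N6-C1 form, as in `CC[C:8](C)=[N+:9]=[N-:6].FC(F)(F)[C:5]#[CH:1]>>CC[C@@:8]1(C)[N:9]=[N:6][CH:1]=[C:5]1C(F)(F)F`. In each, C8-N9 drops to a single bond and C1-C5 drops to a double bond, closing a ring of five atoms.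

What should one expect from these structures alone? The two alkyl groups should push electron density onto C8 and make it the nucleophilic end of the dipole. The forecaster reasoned that the trifluoromethyl group would polarise the triple bond and make C1 the electrophilic site. Pairing C8 with C1 was thought to be the natural match. The forecaster argued that C8 and C5 would be two branched centres forced into one forming bond. The forecaster expected that the path with the substituted carbon at nitrogen would have the lower barrier.

The level is ωB97M-V/def2-TZVP//B3LYP-D3(BJ)/def2-SVP in the gas phase and the energies are given in electronic energy, unless something else is named; a barrier is counted from the separated molecules. The blind forecast that the substituted carbon at nitrogen path would have the lower barrier does not hold: the barrier in electronic energy above the separated molecules at ωB97M-V/def2-TZVP//B3LYP-D3(BJ)/def2-SVP in the gas phase on the substituted carbon at nitrogen path, 5.8 kcal/mol, and that on the substituted carbon at carbon path, 6.3 kcal/mol, are about the same.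

How much weight can such a pair of barriers bear? The barrier in electronic energy above the separated molecules at ωB97M-V/def2-TZVP//B3LYP-D3(BJ)/def2-SVP in the gas phase of the substituted carbon at carbon path and that of the substituted carbon at nitrogen path lie 0.5 kcal/mol apart, which counts as about the same. The substituted carbon at nitrogen path and the substituted carbon at carbon path lie too close to name a winner.

Next comes the structure of the saddle points. Charges are IAO charges and bond orders are Wiberg bond orders in the IAO basis, at B3LYP-D3(BJ)/def2-SVP. How far along the reaction coordinate do they stand? The transition state is early in both paths. The two paths are about the same in the mean share of their change in bond order that the two forming bonds have made, the charge on C8 and the charge on N6, all at the transition state.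

What, then, differs? One question is whether the two new bonds keep pace with each other. The synchronicity at the transition state of the substituted carbon at nitrogen path, 0.79, is smaller than that at the transition state of the substituted carbon at carbon path, 0.95. At the transition state of the substituted carbon at carbon path, C8-C5 and N6-C1 are about equally far along.

And what do the two alkyne carbons carry at the saddle point? The calculation places -0.19 e on C1 at the transition state of the substituted carbon at nitrogen path beside -0.14 e on C5. The other orientation has -0.18 e on C1 at the transition state of the substituted carbon at carbon path beside -0.16 e on C5.

One quantity concerns the whole change, from the separated molecules to the finished ring. The reaction energy in electronic energy between the separate, relaxed molecules of the two sides at ωB97M-V/def2-TZVP//B3LYP-D3(BJ)/def2-SVP in the gas phase on the substituted carbon at nitrogen path, -65.2 kcal/mol, is higher than that on the substituted carbon at carbon path, -66.4 kcal/mol.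

A last check asks what the method behind the geometries gives for the two saddle points. The path named substituted carbon at nitrogen comes to a 3.2 kcal/mol barrier in electronic energy above the separated molecules at B3LYP-D3(BJ)/def2-SVP in the gas phase on the substituted carbon at nitrogen path. The path named substituted carbon at carbon comes to a 2.2 kcal/mol barrier in electronic energy above the separated molecules at B3LYP-D3(BJ)/def2-SVP in the gas phase on the substituted carbon at carbon path.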